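How far along its path does the saddle point of this step lie, and does that go with the other steps of its class?

Let us begin at the reactant end of the path, before any bond has started to change, with the reaction as drawn: `C[Si](C)(C)[C:2](=[O:10])[CH:3]=[C:9]=[O:5].C[C:4](C(F)(F)F)=[O:1]>>C[Si](C)(C)[C:2]1=[CH:3][C:9](=[O:5])[O:1][C@@:4](C)(C(F)(F)F)[O:10]1`. As drawn, from left to right, this step is a [4+2] cycloaddition of an alpha-oxoketene with a carbonyl compound to a 1,3-dioxin-4-one.

Take the two molecules one at a time. The alpha-oxoketene is `C[Si](C)(C)[C:2](=[O:10])[CH:3]=[C:9]=[O:5]`. Its chain of reacting atoms runs from O10 through C2 and C3 to C9. C2 is a carbonyl carbon, double-bonded to O10, and a trimethylsilyl group sits directly on it. C3 carries one hydrogen and is double-bonded to C9. C9 is the ketene carbon: it has C3 on one side, O5 on the other, and no substituent of its own.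

The carbonyl compound is `C[C:4](C(F)(F)F)=[O:1]`, a ketone. Its carbonyl carbon, C4, bears a methyl group and a trifluoromethyl group, and O1 is its oxygen. So both substituents of this molecule stand on one reacting atom, and O1 carries nothing beyond its double bond to C4.

Now read across to the product, `C[Si](C)(C)[C:2]1=[CH:3][C:9](=[O:5])[O:1][C@@:4](C)(C(F)(F)F)[O:10]1`. Two bonds form: O10-C4 is a new bond, and C9-O1 is the other new bond. Every atom of both molecules stays in the product, and neither molecule loses a group. Walk round the ring of the product: C2, C3, C9, O1, C4, O10, and back to C2, which makes six atoms. O10, C2, C3 and C9 supply four of them, and O1 and C4 supply the other two.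

The bonds already present change as well. C2-C3 rises to a double bond. O10-C2 drops to a single bond, C3-C9 drops to a single bond, and C4-O1 drops to a single bond. In the product the trimethylsilyl group still stands on C2, now a ring carbon double-bonded to C3, and C3 still carries its hydrogen. C9 keeps O5 as a carbonyl oxygen and is now bonded to O1 as well. C4 now holds two ring oxygens, O1 and O10, along with its methyl group and its trifluoromethyl group, and the product is drawn with one configuration at this carbon.

At B3LYP-D3(BJ)/def2-SVP in the gas phase: electronic energies, counted from the complex of the two partners; a bond's progress is the share made of its change in Wiberg bond order between the path's two ends. 3.4 kcal/mol is the barrier, -27.2 kcal/mol the reaction energy. At the saddle point O10-C4 measures 2.06 Å (bond order 0.24) and C9-O1 measures 2.13 Å (bond order 0.18). At the saddle point the two forming bonds have come 21% of their way on the mean; its class, 91 steps computed alike, has a median of 24%, with eight of ten from 21% to 31%: this step lies at the lower edge of that span, within a point of its end. Halved at the median of their reaction energies, -23.1 kcal/mol, these steps show a median of 23% at the saddle points of the more downhill half and of 27% in the other half: in this class the bonds have come less far at the saddle points of the more downhill steps; this step is of the more downhill half. Beside two other classes computed alike, from the most downhill on, each with its median reaction energy and the median of how far the bonds have come at its saddle points: 298 steps of the kind a 1,3-dipolar cycloaddition of an azimine to an alkyne: -50.3 kcal/mol, 30%; this step's own class, 91 steps: -23.1 kcal/mol, 24%; 68 steps of the kind an ester pyrolysis (syn elimination of an acid from a carboxylic or carbonic ester): +9.2 kcal/mol, 53%. On a next step of this step's class allow for 7 points to either side of the class's median: eight of ten or more of its steps lie within that; less far the more downhill that next step is.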